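I start with the drawing, and with what sits on the atoms that will react. The diene of the methyl member is `C/[CH:4]=[CH:2]/[CH:3]=[CH2:8]`. Its C4 carries the methyl group and one hydrogen. Its other end, C8, is a bare methylene. The dienophile is `O=C1C=CC(=O)[CH:6]=[C:5]1F`. Its C5 carries a fluorine, and its C6 carries a hydrogen. Each of these two carbons has a carbonyl carbon as a ring neighbour.

Now I write the whole reaction out: `C/[CH:4]=[CH:2]/[CH:3]=[CH2:8].O=C1C=CC(=O)[CH:6]=[C:5]1F>>C[C@@H:4]1[CH:2]=[CH:3][CH2:8][C@:5]2(F)C(=O)C=CC(=O)[C@H:6]12`. Two bonds form, C8-C5 and C4-C6. A new ring of six atoms closes: C8, C3, C2, C4, C6 and C5. C3-C2 rises to a double bond. C8-C3 drops to a single bond. C2-C4 drops to a single bond. C5-C6 drops to a single bond as well.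

Next, the series. The dienophile stays the same in all four members. Only the group on C4 changes. The bromo member has `[CH2:8]=[CH:3]/[CH:2]=[CH:4]/Br`, the fluoro member has `[CH2:8]=[CH:3]/[CH:2]=[CH:4]/F`, and the trifluoromethyl member has `[CH2:8]=[CH:3]/[CH:2]=[CH:4]/C(F)(F)F`. That group sits directly on a reacting atom, the carbon that bonds to C6. I sort the four by the atom bound to C4. The methyl and trifluoromethyl members bind through carbon. The bromo and fluoro members bind through a halogen atom. In each member the reacting atoms form a ring of six atoms at the transition state.

What should the group do to the barrier? The forecaster reasoned from the structures alone that the dienophile would be a strong electron acceptor. It reasoned that the barrier would depend on how strongly the group on C4 would push electron density into the diene. The forecaster expected that the methyl group would donate with no inductive penalty and give the lowest barrier. It judged that the bromo group would come second, with lone pairs conjugating with the diene and a moderate inductive pull. It thought that the fluoro group would come third, because its strong inductive pull would largely cancel its donation. It expected that the trifluoromethyl group would only withdraw and give the highest barrier.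

Time for numbers. Unless something else is named, an energy here is an electronic energy at ωB97M-V/def2-TZVP on geometries from B3LYP-D3(BJ)/def2-SVP in the gas phase, and a barrier is counted from the separated molecules.

The four barriers now. The blind forecast that the barriers would rise in the order the methyl member, the bromo member, the fluoro member and the trifluoromethyl member holds as far as the calculation tells them apart: in rising order of the barrier in electronic energy above the separated molecules at ωB97M-V/def2-TZVP//B3LYP-D3(BJ)/def2-SVP in the gas phase: the methyl member, 14.1 kcal/mol; the fluoro member, 16.1 kcal/mol, and the bromo member, 16.7 kcal/mol, about the same; the trifluoromethyl member, 18.5 kcal/mol. I note the span. Across the four, the calculation has a range of 4.4 kcal/mol between the lowest and the highest value of the barrier in electronic energy above the separated molecules at ωB97M-V/def2-TZVP//B3LYP-D3(BJ)/def2-SVP in the gas phase in the series. Beside it I set a range of 3.7 kcal/mol between the lowest and the highest value of the barrier in electronic energy above the separated molecules at B3LYP-D3(BJ)/def2-SVP in the gas phase in the series.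

I take one quantity at a time. Now the reaction energies. In rising order of the reaction energy in electronic energy between the separate, relaxed molecules of the two sides at ωB97M-V/def2-TZVP//B3LYP-D3(BJ)/def2-SVP in the gas phase: the fluoro member, -46.2 kcal/mol, and the bromo member, -45.2 kcal/mol, about the same; the methyl member, -43.4 kcal/mol, and the trifluoromethyl member, -43.0 kcal/mol, about the same. Does the reaction energy go along with the barrier here?

Among the four members, in two of the four pairs that differ in both, the lower barrier in electronic energy above the separated molecules at ωB97M-V/def2-TZVP//B3LYP-D3(BJ)/def2-SVP in the gas phase goes with the lower reaction energy between the separate, relaxed molecules of the two sides, in the other two with the higher: the two do not go one way together; in one further pair the barrier differs though the reaction energy does not.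

Next I take the distance C8-C5. In rising order of the length of C8-C5 at the transition state: the methyl member, 2.07 Å; the bromo member, 2.15 Å; the fluoro member, 2.20 Å; the trifluoromethyl member, 2.24 Å. Does that distance go along with the barrier?

Among the four members, in every pair that differs in both, the lower barrier in electronic energy above the separated molecules at ωB97M-V/def2-TZVP//B3LYP-D3(BJ)/def2-SVP in the gas phase goes with the shorter C8-C5 distance at the transition state.

Now I turn to the bond orders. By bond order is meant the Wiberg bond order in the IAO basis, at B3LYP-D3(BJ)/def2-SVP. I begin with the methyl member. C8-C5 stands at 44% of its change in bond order at the transition state of the methyl member, and C4-C6 stands at 32% of its change in bond order. The bromo member comes next. C8-C5 stands at 39% of its change in bond order at the transition state of the bromo member, and C4-C6 stands at 34% of its change in bond order. Then the fluoro member. The two forming bonds have made 35% of their change in bond order on average at the transition state of the fluoro member. C8-C5 and C4-C6 are about equally far along at the transition state of the fluoro member. Then the trifluoromethyl member. C8-C5 stands at 34% of its change in bond order at the transition state of the trifluoromethyl member, and C4-C6 stands at 38% of its change in bond order. C4-C6 and C8-C5 are about equally far along at the transition state of the trifluoromethyl member.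

How evenly do the two bonds change? The calculation assigns a synchronicity of 0.84 at the transition state of the methyl member and a synchronicity of 0.93 at the transition state of the bromo member. Beside them stand a synchronicity of 0.99 at the transition state of the fluoro member and a synchronicity of 0.94 at the transition state of the trifluoromethyl member. One last question: where on the path does the saddle point sit? The transition state is early in all four members.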